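Two bonds form and one breaks in `CC(C)(c1cccc(Cl)c1)[C:8]#[CH:1].C[S:9][OH:5]>>CC(C)(c1cccc(Cl)c1)[C:8](=[CH2:1])[S@@:9](C)=[O:5]`: C1-H5 and C8-S9 are the new bonds, and O5-H5 is lost. The hydrogen H5 moves from O5 to the terminal alkyne carbon C1, while the sulfur S9 attaches to the internal carbon C8, which carries the quaternary carbon with its two methyl groups and its chlorophenyl ring. The C1-C8 bond is drawn triple on the left and double on the right. In the product, C1 is a terminal methylene group, and the sulfur holds a methyl group, C8 and a double bond to O5. The step drawn here, read from left to right, is a syn addition of a sulfenic acid to an alkyne over five centres, giving the vinyl sulfoxide.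

Several questions are open. How high is the barrier of this step? From which starting point is it counted, the separated molecules or the complex that they form? And when the geometries stay fixed, how far does the number move with the method used for the energy?

For the energies, what follows is electronic energy at ωB97M-V/def2-TZVP on geometries from B3LYP-D3(BJ)/def2-SVP in the gas phase wherever nothing else is named, with each barrier counted from the separated molecules. On this footing the step has a 9.5 kcal/mol barrier above the separated molecules, in electronic energy at ωB97M-V/def2-TZVP//B3LYP-D3(BJ)/def2-SVP in the gas phase.

The two partners can also be counted as a pair. Counted that way, the step has an 18.1 kcal/mol barrier above the complex of the two partners, in electronic energy at ωB97M-V/def2-TZVP//B3LYP-D3(BJ)/def2-SVP in the gas phase. The saddle point is one and the same in both numbers, and the zero is what differs. The distance between the two zeros can be stated at the level of the geometries as well. Counted from the complex of the two partners the barrier in electronic energy at B3LYP-D3(BJ)/def2-SVP in the gas phase is 11.7 kcal/mol higher than counted from the separated molecules. One caution: in a basis of this size each partner borrows the other's basis functions once the two are close, which lowers the complex and the transition state by a few kcal/mol against the separated molecules (basis-set superposition).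

Now the structures stay as they are: saddle point and minima keep their optimised geometries, and the energy method alone changes. Side by side, the barrier in electronic energy above the separated molecules in the gas phase, always with the saddle point and the minima on both sides as optimised at B3LYP-D3(BJ)/def2-SVP, comes to 3.2 kcal/mol at B3LYP-D3(BJ)/def2-SVP, 14.4 kcal/mol at B3LYP/6-31G(d), 9.1 kcal/mol at M06-2X/6-31G(d), 8.4 kcal/mol at ωB97X-D/def2-SVP and 9.5 kcal/mol at ωB97M-V/def2-TZVP. Each of these values can also be read as a shift from the value of the geometry's own method. Taken one at a time, with B3LYP-D3(BJ)/def2-SVP as the reference, B3LYP/6-31G(d)//B3LYP-D3(BJ)/def2-SVP gives a barrier, counted from the separated molecules, that is 11.2 kcal/mol higher, in electronic energy in the gas phase. Next, with B3LYP-D3(BJ)/def2-SVP as the reference, M06-2X/6-31G(d)//B3LYP-D3(BJ)/def2-SVP gives a barrier, counted from the separated molecules, that is 5.9 kcal/mol higher, in electronic energy in the gas phase. For the third of these shifts, with B3LYP-D3(BJ)/def2-SVP as the reference, ωB97X-D/def2-SVP//B3LYP-D3(BJ)/def2-SVP gives a barrier, counted from the separated molecules, that is 5.2 kcal/mol higher, in electronic energy in the gas phase.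

That leaves the other end of the path, the vinyl sulfoxide `C=C([S@@](C)=O)C(C)(C)c1cccc(Cl)c1`. What energy separates the minima at the two ends? The step has a -22.3 kcal/mol reaction energy between the minima at the two ends of the path, in electronic energy at ωB97M-V/def2-TZVP//B3LYP-D3(BJ)/def2-SVP in the gas phase. The same step shows a -15.9 kcal/mol reaction energy between the minima at the two ends of the path, in electronic energy at B3LYP-D3(BJ)/def2-SVP in the gas phase.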